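In the reaction as drawn, `CC(C)[C:1](C(C)C)=[C:8]=O.C[C:3]#[CH:9]>>CC(C)[C:1]1(C(C)C)[C:8](=O)[CH:9]=[C:3]1C`, two isopropyl groups sit on C1, a methyl group sits on C3, and a single hydrogen sits on C9. As drawn, from left to right, this step is a [2+2] cycloaddition of a ketene with an alkyne to a cyclobutenone. The ketene `CC(C)[C:1](=[C:8]=O)C(C)C` is a chain of C1, C8 and oxygen joined by two double bonds. C1 bears the two isopropyl groups through their central carbons, and C8 bears nothing beyond its two neighbours. The alkyne `[CH:9]#[C:3]C` is propyne: C3 and C9 are joined by a triple bond, C3 carries the methyl group, and C9 is the terminal carbon with its hydrogen. C1 and C8 are neighbours in the ketene and C3 and C9 are neighbours in the alkyne, so each partner brings a bonded pair of reacting carbons. Two bonds form in this step. C1-C3 forms between the carbon that carries the isopropyl groups and the carbon that carries the methyl group. C8-C9 forms between the central ketene carbon and the terminal alkyne carbon. The bonds within the two pairs change as well: C1-C8 drops to a single bond, and C9-C3 drops to a double bond. The carbon-oxygen double bond at C8 is drawn on both sides of the arrow. The product `C[C:3]1=[CH:9][C:8](=O)[C:1]1(C(C)C)C(C)C` holds a new four-membered carbon ring of C1, C8, C9 and C3. In this ring C1 is a quaternary carbon bearing both isopropyl groups, C8 is the carbonyl carbon, and C9 and C3 are the alkene carbons. Geometries from B3LYP-D3(BJ)/def2-SVP; on them electronic energies in the gas phase, barriers from the separated molecules. This step's barrier reads 21.4 kcal/mol at B3LYP-D3(BJ)/def2-SVP and 25.1 kcal/mol at B3LYP-D3(BJ)/def2-TZVP, a move by +3.7 kcal/mol. The class's own record, 70 steps computed alike: a median move of +2.9 kcal/mol, eight of ten from +2.0 kcal/mol to +3.8 kcal/mol: this step lies inside that span. A next step of this class computed alike: its barrier at B3LYP-D3(BJ)/def2-SVP plus the class's median, give or take 0.9 kcal/mol, is what to expect at B3LYP-D3(BJ)/def2-TZVP: it held in eight of ten or more of these steps. For this step the sum is 24.3 kcal/mol and the barrier at B3LYP-D3(BJ)/def2-TZVP 25.1 kcal/mol: 0.8 kcal/mol apart, within the allowance; without the median added the miss is 3.7 kcal/mol; this step is one of the 70 steps counted.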